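Which bonds change when acetamide reacts with its nitrogen-rich partner, and what margin belongs on the barrier of a further step of this class? The bonds change in a ring of four atoms at the saddle point of the step `C[C:5](=O)[NH2:6].N/[N:8]=[CH:1]\N>>C[C:5](=O)[N:8](N)[CH:1](N)[NH2:6]`. The steps of one class all share one pattern of changing bonds between the same elements; in this step two carbon-nitrogen bonds form, a carbon-nitrogen bond breaks and a carbon-nitrogen double bond becomes a single bond; the members are steps that start from two molecules, taken from a public data set and computed anew. The class takes in which changing bonds share an atom and leaves out all else in a structure; in size the members go up to 10 non-hydrogen atoms. Acetamide supplies two of the ring's atoms: C5, its carbonyl carbon, which bears a methyl group and a doubly bonded oxygen, and N6, the amide nitrogen, which bears two hydrogens and is bonded to C5. The partner holds one carbon and three nitrogens and supplies the other two atoms: C1, which bears a hydrogen and an amino group, and N8, which bears a second amino group and is doubly bonded to C1. At the saddle point the ring runs C5, N6, C1, N8 and closes back on C5. Two of its sides come from the reactants: C5-N6 breaks and C1-N8 drops to a single bond. The remaining two sides are new: N6-C1 forms and C5-N8 forms. In the product, C1 has four single bonds, to its hydrogen, its original amino group, N6 as a new amino group, and N8. N8 bears its amino group, C1 and the acetyl group, attached through C5. The two barriers are taken from the separated molecules; one level serves throughout, B3LYP-D3(BJ)/def2-SVP, for geometries and harmonic frequencies too; free energies are for ideal gases at 1 atm each, 298.15 K; in this class two molecules meet at the saddle point. The Gibbs free energy of activation is the electronic barrier plus the changes in zero-point energy and thermal enthalpy, plus the entropy term, which is minus the temperature times the change in entropy. The electronic barrier of this step, 35.1 kcal/mol, becomes 50.7 kcal/mol in free energy: the correction amounts to +15.6 kcal/mol. By itself the entropy term is +15.4 kcal/mol: two molecules that moved freely are one unit at the saddle point, and that motion is now vibration. In the 102 steps counted for this class the median correction is +13.9 kcal/mol, four in five from +12.0 kcal/mol to +15.1 kcal/mol; this step's correction lies over that range. Adding 13.9 kcal/mol to the electronic barrier of each of these steps gave the one in free energy to within 1.9 kcal/mol in at least four cases in five: the margin to keep. The rule's answer for this step is 49.0 kcal/mol, the calculated barrier 50.7 kcal/mol; they part by 1.7 kcal/mol: inside the margin; the margin is the greater distance from the median to an end of the range, so a step past the end nearer the median may still fall inside it.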